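Question: how high is the barrier of the step `c1ccc([C:2](COC/[CH:1]=[CH:6]/[CH:9]=[CH2:8])=[CH2:7])nc1>>c1ccc([C@@:2]23COC[C@H:1]2[CH:6]=[CH:9][CH2:8][CH2:7]3)nc1`, and what does its transition state look like?

On seeing the structures the forecaster reasoned that the substitution pattern should shape the whole step. As drawn, from left to right, this step is an intramolecular Diels-Alder reaction.

The drawing gives the pieces of the answer. C2 carries the pyridyl group and is double-bonded to C7, a methylene end. A tether of three atoms, a methylene, the ether oxygen and a second methylene, links C2 to C1. C1 is double-bonded to C6, C6 is singly bonded to C9, and C9 is double-bonded to C8, the other methylene end. Two bonds form: C1-C2 and C8-C7. C9-C6 rises to a double bond. C8-C9 drops to a single bond, C6-C1 drops to a single bond and C7-C2 drops to a single bond. The product has a five-membered ring holding the oxygen, fused to a six-membered carbon ring, and the carbon with the pyridyl group is quaternary.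

The forecaster reasoned that the aryl ring should stabilise developing radical or charge character at C2. The forecaster argued that a bond to such a carbon should form late, so C1-C2 was expected to be long at the transition state. The forecaster expected C8-C7, between the two unsubstituted termini, to be the shorter bond at that point. It thought that the tether would pull C1 toward C2 but that this pull could not overcome the electronic preference for the terminal bond. For the barrier, the forecaster thought that the trans arrangement of the tether would add some cost. It also judged that the pyridyl group should activate the alkene only weakly. Finally the forecaster reasoned that the step should be strongly exothermic because two sigma bonds would form at the cost of two pi bonds, and that the transition state should therefore sit in the central region.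

Now the calculation, with the energies at the start. As to their basis, barriers are counted from the reactant at its lowest located minimum; unless something else is named they are given in electronic energy, in the gas phase, at ωB97M-V/def2-TZVP//B3LYP-D3(BJ)/def2-SVP. Between the two sides of the step stands a reaction energy in electronic energy between the separate, relaxed molecules of the two sides at ωB97M-V/def2-TZVP//B3LYP-D3(BJ)/def2-SVP in the gas phase that comes to -31.2 kcal/mol. For the climb to the saddle point the calculation arrives at a 24.2 kcal/mol barrier in electronic energy above the reactant at its lowest located minimum at ωB97M-V/def2-TZVP//B3LYP-D3(BJ)/def2-SVP in the gas phase. The blind forecast of 27.0 kcal/mol for the barrier in electronic energy above the reactant at its lowest located minimum at ωB97M-V/def2-TZVP//B3LYP-D3(BJ)/def2-SVP in the gas phase lies 2.8 kcal/mol over the calculated value.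

The geometry of the saddle point comes next. At the methylene ends the optimised structure has C8-C7 measuring 2.20 Å at the transition state. The forecast of 2.08 Å for C8-C7 is 0.12 Å shorter than the calculated value and counts as a hit. At the ring fusion carbons the structure shows C1-C2 measuring 2.33 Å. The forecast of 2.42 Å for C1-C2 is 0.09 Å longer than the calculated value and counts as a hit. For scale, the finished bonds are C8-C7 measuring 1.56 Å at the product end of the path and C1-C2 measuring 1.56 Å.

Lengths alone leave open how far the electrons have moved, so bond orders are the next thing to read. Here charges are IAO charges and bond orders are Wiberg bond orders in the IAO basis, at B3LYP-D3(BJ)/def2-SVP. The two new bonds appear as C8-C7 with a bond order of 0.40 at the transition state and C1-C2 with a bond order of 0.25. The four-carbon chain at that point has C9-C6 with a bond order of 1.35, C8-C9 with a bond order of 1.50 and C6-C1 with a bond order of 1.52. The alkene bond at the pyridyl carbon is C7-C2 with a bond order of 1.46.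

Set against the whole change from one end of the path to the other, C8-C7 stands at 40% of its change in bond order. For the second new bond, C1-C2 stands at 26% of its change in bond order. The two forming bonds have made 33% of their change in bond order on average. The path has a single stage. On where the saddle point lies along that path, the blind forecast that the transition state would be central does not hold: the saddle point is early.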